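Put yourself in the forecaster's chair. It could see the two structures, the bonds that change, the level and the medium, and it saw no number of the calculation at all. You start from the same place, so look at the reaction: `C[C:8](C)=[N+:6]=[N-:2].O=[N+]([O-])c1cccc(C[C:5]#[CH:7])c1>>C[C:8]1(C)[N:6]=[N:2][C:5](Cc2cccc([N+](=O)[O-])c2)=[CH:7]1`. As drawn, from left to right, this step is a 1,3-dipolar cycloaddition of a diazo compound to an alkyne. Partner A is `C[C:8](C)=[N+:6]=[N-:2]`, which bears N2, N6 and C8, and partner B is `[CH:7]#[C:5]Cc1cccc([N+](=O)[O-])c1`, which bears C5 and C7.

Read the labels with me. C8 carries two methyl groups and stands at one end of the diazo unit, with N2 at the other. C7 is the terminal alkyne carbon. C5 is the internal one, joined to a methylene that leads to a benzene ring bearing a nitro group. Two bonds form, C8-C7 and N2-C5, and a ring of five atoms closes.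

What would you reason from that? The forecaster thought the two methyl groups should make the dipole richer and more nucleophilic. It reasoned that the nitro group should be too remote to exert more than a weak pull on the alkyne. The barrier should be pulled down by the richer dipole and pushed up slightly by the methyl groups at C8. The forecaster reasoned that the C8-C7 pairing should have the best orbital overlap. It expected N2-C5 to be the longer forming bond at the transition state. The forecaster expected a strongly exothermic step, so it reasoned that the transition state would be early. Both forming bonds should still be well extended there.

Now the calculation. What kind of path is it? The path runs in one stage, and the saddle point has a single imaginary frequency of 447i cm-1.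

Look at the carbon end of the dipole: the optimised structure has C8-C7 measuring 2.22 Å at the transition state. The forecast of 2.22 Å for C8-C7 is exactly the calculated value and counts as a hit. At the nitrogen end, the saddle point shows N2-C5 measuring 2.38 Å. The forecast of 2.50 Å for N2-C5 is 0.12 Å longer than the calculated value and counts as a hit. For scale, the ring in the product has C8-C7 measuring 1.50 Å at the product end of the path and N2-C5 measuring 1.44 Å.

The bond orders are of Wiberg's kind, in the IAO basis and the charges are IAO charges, at B3LYP-D3(BJ)/def2-SVP. With that settled, how far have the two bonds come? The transition state carries a bond order of 0.30 for C8-C7 at the transition state and a bond order of 0.22 for N2-C5. Of the bonds already present, the same structure has a bond order of 1.28 for C8-N6, a bond order of 2.57 for C7-C5 and a bond order of 2.27 for N6-N2. C8-C7 has made 30% of its change in bond order, and N2-C5 has made 21% of its change in bond order. On average the two forming bonds stand at 25% of their change in bond order. The blind forecast that the transition state would be early holds: the transition state is early.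

Where does the charge go on the way up? Partner A has given up 0.12 e of charge at the transition state, and partner B has taken up 0.12 e of charge at the transition state.

Now for the energies. Unless the sentence names something else, read every energy as electronic energy at ωB97M-V/def2-TZVP on geometries from B3LYP-D3(BJ)/def2-SVP in the gas phase and every barrier as measured from the separated molecules. What does it cost to bring the partners into this geometry? The bending costs an electronic distortion energy of partner A of 15.5 kcal/mol at B3LYP-D3(BJ)/def2-SVP in the gas phase, next to an electronic distortion energy of partner B of 8.6 kcal/mol at B3LYP-D3(BJ)/def2-SVP in the gas phase. Against this cost stands an electronic interaction energy of -17.1 kcal/mol between the two distorted partners at the transition state at B3LYP-D3(BJ)/def2-SVP in the gas phase.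

And how high is the barrier? On the geometries optimised at B3LYP-D3(BJ)/def2-SVP, the saddle point's and those of the minima on both sides, the barrier in electronic energy above the separated molecules in the gas phase comes to 6.9 kcal/mol at B3LYP-D3(BJ)/def2-SVP, 5.7 kcal/mol at B3LYP-D3(BJ)/6-31G(d), 9.6 kcal/mol at B3LYP-D3(BJ)/def2-TZVP, 10.4 kcal/mol at ωB97X-D/def2-SVP and 10.4 kcal/mol at ωB97M-V/def2-TZVP. The blind forecast of 14.0 kcal/mol for the barrier in electronic energy above the separated molecules at ωB97M-V/def2-TZVP//B3LYP-D3(BJ)/def2-SVP in the gas phase lies 3.6 kcal/mol over the calculated value.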